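`CC(=O)[C:3](C)=[N+:6]=[N-:7].COC[C:1](C)=[S:9]`

Notes to self, starting from the ring: five atoms take part, C3, N6 and N7 on one partner, C1 and S9 on the other. Here is the reaction as drawn: `CC(=O)[C:3](C)=[N+:6]=[N-:7].COC[C:1](C)=[S:9]>>COC[C@:1]1(C)[N:7]=[N:6][C@@:3](C)(C(C)=O)[S:9]1`. As drawn, from left to right, this step is a 1,3-dipolar cycloaddition of a diazo compound to a thiocarbonyl group.

Reading the left side atom by atom, in the diazo compound C3 carries a methyl group and an acetyl group and is double-bonded to N6. N6 bears the formal plus charge, and N7, at the end of the chain, bears the formal minus charge. In the thiocarbonyl partner, C1 carries a methyl group and a methoxymethyl group and is double-bonded to S9.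

On the right, the five atoms are closed into a ring that runs C1, N7, N6, C3, S9 and back to C1. The ring holds one sulfur and two nitrogens. C1 and C3 are each bonded to two ring atoms and two substituents. The drawn ring carries no formal charges, so the plus on N6 and the minus on N7 are gone. The acetyl group and the methoxymethyl group stay outside the ring, drawn alike on both sides.

Two bonds form, C3-S9 and N7-C1. C3-N6 drops to a single bond, and so does S9-C1. The transition state is s-cis: the non-reacting carbonyl group on C3 has its oxygen on the same side of its bond to C3 as the double bond C3-N6.

Conventions for everything below: unless the sentence names something else, read every energy as electronic energy at B3LYP-D3(BJ)/def2-SVP in the gas phase and every barrier as measured from the complex of the two partners. Also, by bond order is meant the Wiberg bond order in the IAO basis.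

The atoms to watch are the two pairs that end up bonded, C3 with S9 and N7 with C1. Once 4% of the stretch of the path in which the bonds change lies behind, the electronic energy at B3LYP-D3(BJ)/def2-SVP in the gas phase has come to 5.8 kcal/mol above the complex of the two partners; C3-S9 measures 2.84 Å (bond order 0.05), N7-C1 measures 2.66 Å (0.06).

Where does the transition state lie? The transition state lies at 46% of the stretch of the path in which the bonds change.

Same four atoms again, C3 and S9, N7 and C1. Once 46% of the stretch of the path in which the bonds change lies behind, the electronic energy at B3LYP-D3(BJ)/def2-SVP in the gas phase has come to 12.7 kcal/mol above the complex of the two partners; C3-S9 measures 2.47 Å (bond order 0.31), N7-C1 measures 2.14 Å (0.36).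

How high is the barrier? The calculation gives a 12.7 kcal/mol barrier in electronic energy above the complex of the two partners at B3LYP-D3(BJ)/def2-SVP in the gas phase. Beside it stands a 14.7 kcal/mol barrier in electronic energy above the complex of the two partners at ωB97M-V/def2-TZVP//B3LYP-D3(BJ)/def2-SVP in the gas phase.

How far have the bond changes come at the transition state? Judged by how far the bond changes have come at the transition state, 35% on average (under 40% early, over 60% late), the transition state is early; the per cent of the stretch says where it lies on the way, which is another measure. The path has a single stage.

What lies beyond the transition state? The path goes on beyond the point at 46% of the stretch of the path in which the bonds change: the energy there is still 28.2 kcal/mol above the minimum at the product end of the path. The whole step comes out with a -15.5 kcal/mol reaction energy in electronic energy between the minima at the two ends of the path at B3LYP-D3(BJ)/def2-SVP in the gas phase. This step's reaction energy is better taken from ωB97M-V/def2-TZVP, which on the same geometries gives -23.0 kcal/mol.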